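Which moves further by the transition state of `C[C:6]#[C:4][CH2:1][O:3][S@@:7](=O)C1CC1>>C[C:6](=[C:4]=[CH2:1])[S:7](=O)(C1CC1)=[O:3]`, the bond being made or the bond being broken? The step drawn here, read from left to right, is a [2,3] rearrangement of a propargyl sulfinate to an allenyl sulfone.

Reading the drawing: C1 is the methylene end and holds O3. C4 and C6 are the two alkyne carbons, and C6 carries the methyl group. S7 carries O3, a second oxygen and the cyclopropyl group. C6-S7 forms and C1-O3 breaks. C4-C1 rises to a double bond, and so does O3-S7. C6-C4 is drawn triple on the left and double on the right. The reacting atoms C1, C4, C6, S7 and O3 form a ring of five atoms at the transition state.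

Open points for later me: how long are the two key bonds at the saddle point, how far has each come, and what happens to the charge on sulfur?

The saddle point has 1.96 Å for C6-S7 and 1.63 Å for C1-O3 at the transition state. For scale, the end points of those two bonds are C1-O3 measuring 1.43 Å at the reactant end of the path and C6-S7 measuring 1.82 Å at the product end of the path.

Now the progress. Bond orders are Wiberg bond orders in the IAO basis and charges are IAO charges, at B3LYP-D3(BJ)/def2-SVP. C6-S7 stands at 81% of its change in bond order at the transition state, while C1-O3 stands at 28% of its change in bond order. Along the path C1-O3 lags behind C6-S7. The two forming and breaking bonds have made 54% of their change in bond order on average at the transition state, and the saddle point is central. The path has a single stage.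

And sulfur? The calculation takes it from a charge of 1.23 e on S7 at the reactant end of the path to a charge of 1.65 e on S7 at the transition state. Its neighbour O3 goes from a charge of -0.56 e on O3 at the reactant end of the path to a charge of -0.65 e on O3 at the transition state.

What is the motion across the saddle point made of? The structure has a single imaginary frequency of 236i cm-1, and of the stretching of the two forming and breaking bonds in the imaginary mode, C1-O3 makes up 76%.

How high is the climb? The level is PBE0-D3(BJ)/def2-TZVP//B3LYP-D3(BJ)/def2-SVP in the gas phase, the energies are given in electronic energy and a barrier is counted from the minimum at the reactant end of the path, unless something else is named. The calculation gives a barrier of 24.3 kcal/mol at PBE0-D3(BJ)/def2-TZVP//B3LYP-D3(BJ)/def2-SVP in the gas phase, in electronic energy, above the minimum at the reactant end of the path.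

Where does it end? The path finishes at `C=C=C(C)S(=O)(=O)C1CC1`, with a -15.8 kcal/mol reaction energy at PBE0-D3(BJ)/def2-TZVP//B3LYP-D3(BJ)/def2-SVP in the gas phase, in electronic energy, between the minima at the two ends of the path.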